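You asked how high the barrier of this step is, and which of its several numbers to quote.

Start with what the drawing shows: `[cH:8]1[cH:3][cH:2][n:1][n:5][cH:9]1.CO/[CH:11]=[CH:10]/C=O>>CO[C@@H:11]1[C@@H:2]2[CH:3]=[CH:8][C@@H:9]([N:5]=[N:1]2)[C@H:10]1C=O`. On the alkene, C11 carries the methoxy group and C10 carries the aldehyde group. In the ring, C2 sits next to N1 and C9 sits next to N5, and these two carbons are the ones that react. Two bonds form, C2-C11 and C9-C10. The alkene bond C11-C10 drops to a single bond, while N1-N5 and C8-C3 each rise to a double bond.

As drawn, from left to right, this step is a Diels-Alder reaction of an azine with an alkene or allene.

Before any calculation, what could one say from the structures? The forecaster reasoned that the two ring nitrogens would leave the ring poor in electrons and that the methoxy group on C11 would drive the interaction. It expected the aldehyde on C10 to blunt that push in part. The forecaster reasoned that the price would be the lost stabilization of the ring and the pyramidalizing of four carbons. The barrier was expected to lie below that of benzene in the same role and above that of a normal diene. The methoxy push should then bring that estimate down a step. The forecaster also reasoned that two strong sigma bonds would outweigh the lost ring stabilization and the lost carbon-carbon pi bond. The reaction should therefore run downhill in electronic energy.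

Now for the numbers. The setting, unless another is named: electronic energy, ωB97M-V/def2-TZVP//B3LYP-D3(BJ)/def2-SVP, the gas phase, with a barrier measured from the separated molecules. In that setting the saddle point stands at a barrier that comes to 33.1 kcal/mol in electronic energy above the separated molecules at ωB97M-V/def2-TZVP//B3LYP-D3(BJ)/def2-SVP in the gas phase. The blind forecast of 28.0 kcal/mol for the barrier in electronic energy above the separated molecules at ωB97M-V/def2-TZVP//B3LYP-D3(BJ)/def2-SVP in the gas phase lies 5.1 kcal/mol under the calculated value.

That is one number of several for the same saddle point. Zero-point energy is the first refinement, and with it the calculation has a barrier that comes to 33.8 kcal/mol in electronic energy with zero-point energy above the separated molecules at ωB97M-V/def2-TZVP//B3LYP-D3(BJ)/def2-SVP in the gas phase. Enthalpy comes next, with a barrier that comes to 33.2 kcal/mol in enthalpy above the separated molecules at ωB97M-V/def2-TZVP//B3LYP-D3(BJ)/def2-SVP in the gas phase. Free energy follows, and there we find a barrier that comes to 46.7 kcal/mol in free energy (harmonic, 1 atm) above the separated molecules at ωB97M-V/def2-TZVP//B3LYP-D3(BJ)/def2-SVP in the gas phase.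

The treatment of low modes after Grimme places each vibration's entropy between that of a harmonic oscillator and that of a free rotor, the softer the vibration the closer to the rotor, while zero-point energy and enthalpy stay harmonic. Treated that way, the step has a barrier that comes to 47.0 kcal/mol in free energy (low modes after Grimme, 1 atm) above the separated molecules at ωB97M-V/def2-TZVP//B3LYP-D3(BJ)/def2-SVP in the gas phase. The standard state is the remaining choice, and the harmonic treatment then shows a barrier that comes to 44.8 kcal/mol in free energy (harmonic, 1 M) above the separated molecules at ωB97M-V/def2-TZVP//B3LYP-D3(BJ)/def2-SVP in the gas phase. The Grimme treatment on that standard state shows a barrier that comes to 45.1 kcal/mol in free energy (low modes after Grimme, 1 M) above the separated molecules at ωB97M-V/def2-TZVP//B3LYP-D3(BJ)/def2-SVP in the gas phase.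

So far every count began at the separated molecules. The two partners also form a complex, and a count can start there. From that zero the calculation has a barrier that comes to 38.6 kcal/mol in electronic energy above the complex of the two partners at ωB97M-V/def2-TZVP//B3LYP-D3(BJ)/def2-SVP in the gas phase. In free energy, with the Grimme treatment, the same zero shows a barrier that comes to 40.6 kcal/mol in free energy (low modes after Grimme, 1 M) above the complex of the two partners at ωB97M-V/def2-TZVP//B3LYP-D3(BJ)/def2-SVP in the gas phase.

Where does the step lead? The two sides differ by a -2.5 kcal/mol reaction energy in electronic energy between the separate, relaxed molecules of the two sides at ωB97M-V/def2-TZVP//B3LYP-D3(BJ)/def2-SVP in the gas phase. The blind forecast of -12.0 kcal/mol for the reaction energy in electronic energy between the separate, relaxed molecules of the two sides at ωB97M-V/def2-TZVP//B3LYP-D3(BJ)/def2-SVP in the gas phase lies 9.5 kcal/mol under the calculated value. The path itself has a 6.6 kcal/mol reaction energy in electronic energy between the minima at the two ends of the path at ωB97M-V/def2-TZVP//B3LYP-D3(BJ)/def2-SVP in the gas phase. Its two ends also show a 13.6 kcal/mol reaction energy in electronic energy between the minima at the two ends of the path at B3LYP-D3(BJ)/def2-SVP in the gas phase.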